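The forecaster could see the two drawn reactants, the two drawn products and the list of bonds that change. It could not see any energy, any length or any bond order of the calculation. What is drawn is this: partner A is `[H][H]`, which bears Ha and Hb, and partner B is `[H]/N=[C:2](/C)[NH:5][C:7](=[CH2:1])C`, which bears C1, C2, N5 and C7. The whole step is `[H]/N=[C:2](/C)[NH:5][C:7](C)=[CH2:1].[H][H]>>[H]/N=[CH:2]/C.C[C:7]([CH3:1])=[NH:5]`.

What must happen can be read off the structures. C2-Hb forms and C1-Ha forms, while Ha-Hb breaks and N5-C2 breaks. The products are `[H]/N=[CH:2]/C` and `C[C:7]([CH3:1])=[NH:5]`. The reacting atoms C1, C7, N5, C2, Hb and Ha make up a ring of six at the transition state.

How high should the climb be? The forecaster reasoned that the bond of the hydrogen molecule is strong and almost nonpolar, and that the ring of reacting atoms would have to distort considerably before that bond gives way. It thought that the methyl groups would help only slightly. It judged N5 to be a good leaving partner, since its electrons would end up in a new pi bond to C7. A high barrier was therefore expected, though one below that of a four-centre addition of hydrogen.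

How should the saddle point look? The forecaster pictured a stretched hydrogen molecule, with both new bonds to carbon expected to be long still. It expected C1-Ha to be the longer of the two, since C2 should accept its hydrogen only once the bond to N5 is largely gone, but this inference runs backwards, as such a delay would lengthen C2-Hb instead. The forecaster assumed a modest release of energy and a synchronous motion, and it concluded that the transition state would be central.

Now to the energy itself, and a convention is needed for it: energies are given in electronic energy at ωB97M-V/def2-TZVP//B3LYP-D3(BJ)/def2-SVP in the gas phase, unless something else is named, and a barrier is counted from the separated molecules. On the geometry's own method the climb comes out as a barrier of 54.9 kcal/mol in electronic energy above the separated molecules at B3LYP-D3(BJ)/def2-SVP in the gas phase. With the refined energy the calculation finds a barrier of 59.8 kcal/mol in electronic energy above the separated molecules at ωB97M-V/def2-TZVP//B3LYP-D3(BJ)/def2-SVP in the gas phase. Against that figure, the blind forecast of 50.0 kcal/mol for the barrier in electronic energy above the separated molecules at ωB97M-V/def2-TZVP//B3LYP-D3(BJ)/def2-SVP in the gas phase was 9.8 kcal/mol too low.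

What makes up the climb? Split between the two molecules, the 34.6 kcal/mol of electronic energy to distort partner A, the 39.5 kcal/mol of electronic energy to distort partner B and the electronic interaction energy of -19.2 kcal/mol between them add up to the barrier of 54.9 kcal/mol in electronic energy above the separated molecules at B3LYP-D3(BJ)/def2-SVP in the gas phase.

Where do the two hydrogens stand at the saddle point? The optimised structure has a C2-Hb distance of 1.52 Å at the transition state. The forecast of 1.45 Å for C2-Hb was 0.07 Å too short, which counts as a hit. At the methylene end it shows a C1-Ha distance of 1.28 Å. For this bond, the forecast of 1.55 Å for C1-Ha was 0.27 Å too long. Set side by side, C2-Hb at the transition state, 1.52 Å, is longer than C1-Ha, 1.28 Å. The guess that C1-Ha would be the longer does not hold. The hydrogen molecule itself begins with an Ha-Hb distance of 0.76 Å at the reactant end of the path and has an Ha-Hb distance of 1.18 Å at the transition state.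

How far has each bond come? One definition is due here: by bond order is meant the Wiberg bond order in the IAO basis, by charge the IAO charge, at B3LYP-D3(BJ)/def2-SVP. Of the two new bonds to carbon, C1-Ha has made 63% of its change in bond order at the transition state, and C2-Hb has made 44% of its change in bond order. Of the two bonds to be given up, Ha-Hb has made 72% of its change in bond order, and N5-C2 has made 18% of its change in bond order. As for the course of the whole step, the path runs in two stages through a single transition state, with no minimum between them, and along the path C2-Hb changes before N5-C2. The guess that C2 would accept its hydrogen only once the bond to N5 was largely gone does not hold. The motion is also less synchronous than the forecaster assumed.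

Over all four, the four forming and breaking bonds have made 49% of their change in bond order on average at the transition state. On the place of the saddle point along the path, the blind forecast that the transition state would be central holds: the saddle point is central.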